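Start with what is drawn. The electrophile `Cc1ccc([CH2:5][Br:6])cc1` carries its bromine on a methylene carbon, C5, and that carbon is attached directly to a benzene ring. The ring has a methyl group at the position opposite the bromomethyl arm. C5 holds two hydrogens, the ring carbon and Br6, and nothing else. The other partner is the hydrosulfide anion `[SH-:9]`, a sulfur with one hydrogen and a negative formal charge.

The products are the thiol `Cc1ccc([CH2:5][SH:9])cc1` and bromide `[Br-:6]`. Comparing the two sides, two bonds are involved. S9-C5 forms. C5-Br6 breaks. The negative formal charge begins on sulfur and ends on bromine. The ring, its methyl group and the hydrogen on sulfur are drawn alike on both sides.

That leaves the questions a chemist puts to any substitution at a carbon of this kind. Does the exchange happen in a single event, or is there a stop on the way? Where on the path does the top of the hill lie? How far has each of the two bonds come at that top? And how high is the hill?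

Some conventions are needed to follow the path. For the energies, the level is B3LYP-D3(BJ)/ma-def2-SVP (with p functions on hydrogen) in a conductor-like polarizable continuum model of acetonitrile and the energies are given in electronic energy, unless something else is named; a barrier is counted from the complex of the two partners; the geometries were optimised in that medium too. For the bonding, the bond orders are of Wiberg's kind, in the IAO basis.

Take the shape of the path to begin with: along the path the bonds change in one stage. As for the location of the top, the transition state comes at 35% of the stretch of the path in which the bonds change. The thing to look at in the molecule there is C5, with sulfur on one side and bromine on the other, and the two distances to it: at 35% of the stretch of the path in which the bonds change the electronic energy at B3LYP-D3(BJ)/ma-def2-SVP (with p functions on hydrogen) in a conductor-like polarizable continuum model of acetonitrile is 6.3 kcal/mol above the complex of the two partners, with S9-C5 at 2.87 Å (bond order 0.24), C5-Br6 at 2.45 Å (0.49). On the position of this structure, judged by how far the bond changes have come, the transition state is early. Comparing the two bonds in it, at the transition state, S9-C5 is less advanced than C5-Br6.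

Each bond also has a midpoint of its own on the path. For the sulfur side, S9-C5 reaches half of its change at 56% of the stretch of the path in which the bonds change. For the bromine side, C5-Br6 reaches half of its change at 38% of that stretch.

Beyond the top, the same two distances at C5 are again what to watch, along with the energy relative to the starting complex. Further toward the thiol, at 73% of the stretch of the path in which the bonds change the electronic energy at B3LYP-D3(BJ)/ma-def2-SVP (with p functions on hydrogen) in a conductor-like polarizable continuum model of acetonitrile is 2.9 kcal/mol below the complex of the two partners, with S9-C5 at 2.37 Å (bond order 0.70), C5-Br6 at 2.88 Å (0.10).

What remains is the height of the hill. From the path itself the calculation gives a 6.3 kcal/mol barrier in electronic energy above the complex of the two partners at B3LYP-D3(BJ)/ma-def2-SVP (with p functions on hydrogen) in a conductor-like polarizable continuum model of acetonitrile. A second energy evaluation on the same geometries yields an 11.4 kcal/mol barrier in electronic energy above the complex of the two partners at ωB97M-V/def2-TZVP//B3LYP-D3(BJ)/ma-def2-SVP (with p functions on hydrogen) in a conductor-like polarizable continuum model of acetonitrile.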